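`C/[CH:3]=[CH:4]/[CH:1]=[CH2:8].N#Cc1cccc([CH:7]=[O:6])c1`

What does one methyl group on C3 change when a diene closes a ring with an aldehyde? Drawn with its labels, the methyl member runs `C/[CH:3]=[CH:4]/[CH:1]=[CH2:8].N#Cc1cccc([CH:7]=[O:6])c1>>C[C@@H:3]1[CH:4]=[CH:1][CH2:8][C@@H:7](c2cccc(C#N)c2)[O:6]1`, and the hydrogen member runs `[CH2:8]=[CH:1][CH:4]=[CH2:3].N#Cc1cccc([CH:7]=[O:6])c1>>N#Cc1cccc([C@@H:7]2[CH2:8][CH:1]=[CH:4][CH2:3][O:6]2)c1`. In both, C8 bonds to the aldehyde carbon C7 and the aldehyde oxygen O6 bonds to C3, so a six-membered ring closes. Two bonds form, C8-C7 and C3-O6. C1-C4 rises to a double bond, while C1-C8, C3-C4 and C7-O6 drop to single bonds. The group that varies sits directly on C3, an atom that gains a bond. C8, the other end of the diene, carries the same two hydrogens in both members.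

Three things have to be known. Does the barrier move at all? At the transition state, does the methyl group touch only the bond at its own carbon, C3-O6, or C8-C7 as well? And does the end of the step shift?

Before any energy can be trusted, its terms must be fixed: energies are given in electronic energy at ωB97M-V/def2-TZVP//B3LYP-D3(BJ)/def2-SVP in the gas phase and a barrier is counted from the separated molecules, unless something else is named. On that footing, from the hydrogen member to the methyl member the barrier in electronic energy above the separated molecules at ωB97M-V/def2-TZVP//B3LYP-D3(BJ)/def2-SVP in the gas phase goes down by 3.3 kcal/mol, from 25.9 kcal/mol to 22.6 kcal/mol.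

A barrier alone leaves the transition state unseen, and for that the bonds and charges have to be read. The bond orders are of Wiberg's kind, in the IAO basis and the charges are IAO charges, at B3LYP-D3(BJ)/def2-SVP. Take the hydrogen member as the reference: C8-C7 and C3-O6 are about equally far along at the transition state of the hydrogen member. What, then, does the methyl member do to C3-O6, the bond at the carbon that was changed, and what to C8-C7? Set side by side, the two members are about the same in the share of its change in bond order that C8-C7 has made, the share of its change in bond order that C3-O6 has made, the charge on C8 and the charge on C7, all at the transition state. And where does the saddle point lie on the path? The transition state is central in both members.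

Next come the two atoms that C3-O6 joins. The charge on C3 at the transition state of the methyl member, 0.05 e, is more positive than that at the transition state of the hydrogen member, -0.11 e. On the partner atom, the charge on O6 at the transition state of the methyl member, -0.46 e, is more negative than that at the transition state of the hydrogen member, -0.43 e.

Where does the step end? The reaction energy in electronic energy between the separate, relaxed molecules of the two sides at ωB97M-V/def2-TZVP//B3LYP-D3(BJ)/def2-SVP in the gas phase for the hydrogen member, -25.6 kcal/mol, and that for the methyl member, -25.9 kcal/mol, are about the same.

A last question for the sceptic: what do the barriers look like at the geometry's own level? The barrier in electronic energy above the separated molecules at B3LYP-D3(BJ)/def2-SVP in the gas phase for the hydrogen member, 20.7 kcal/mol, is higher than that for the methyl member, 17.8 kcal/mol. The members are compared by their exo transition states, and the endo ones are left out.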